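At first sight of the structures, the forecaster thought of a concerted double hydrogen transfer through a cyclic array of six atoms. Partner A is `[CH3:6][NH:1]N`, which bears N1, H6, C6 and H1, and partner B is `N/[CH:2]=[CH:4]/O`, which bears C2 and C4. As drawn, H6 passes from C6 to C4 and H1 passes from N1 to C2. C6-H6 and N1-H1 break, H6-C4 and H1-C2 form, C6-N1 rises to a double bond and C4-C2 drops to a single bond.

The forecaster reasoned that no charge separation would be required. The barrier should then depend on how well the six atoms could align and on how strong the broken bonds were. N1-H1 was expected to be cheap to break, but C6-H6 should cost more in a pericyclic transfer. The forecaster judged partner B a mediocre partner for taking up hydrogen, and it thought that conjugation of both heteroatom lone pairs with the double bond would be lost. A carbon-nitrogen double bond was expected to offer only a limited driving force. The forecaster concluded that the barrier would stand clearly above that of a double transfer from two nitrogen atoms, and it inferred a single figure from these points. For the geometry, the forecaster pictured H6 roughly midway between C6 and C4. Both distances should be stretched beyond a normal carbon-hydrogen bond, and the breaking C6-H6 should stay slightly shorter than the forming H6-C4. The forecaster concluded that the transition state as a whole would sit near the middle of the path.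

The level is ωB97M-V/def2-TZVP//B3LYP-D3(BJ)/def2-SVP in the gas phase and the energies are given in electronic energy, unless something else is named; a barrier is counted from the complex of the two partners. How high is the climb to the saddle point? The barrier in electronic energy above the complex of the two partners in the gas phase, always with the saddle point and the minima on both sides as optimised at B3LYP-D3(BJ)/def2-SVP, comes to 45.3 kcal/mol at B3LYP-D3(BJ)/def2-SVP, 54.0 kcal/mol at M06-2X/def2-TZVP and 54.1 kcal/mol at ωB97M-V/def2-TZVP. The blind forecast of 38.0 kcal/mol for the barrier in electronic energy above the complex of the two partners at ωB97M-V/def2-TZVP//B3LYP-D3(BJ)/def2-SVP in the gas phase lies 16.1 kcal/mol under the calculated value. Split by partner, the electronic distortion energy of partner B at B3LYP-D3(BJ)/def2-SVP in the gas phase, 19.8 kcal/mol, is smaller than that of partner A, 54.3 kcal/mol. Against these costs stands an electronic interaction energy of -34.1 kcal/mol between the two distorted partners at the transition state at B3LYP-D3(BJ)/def2-SVP in the gas phase. Among the frontier orbitals, the gap from the HOMO of partner A to the LUMO of partner B at B3LYP-D3(BJ)/def2-SVP, 7.4 eV, is larger than the gap from the HOMO of partner B to the LUMO of partner A at B3LYP-D3(BJ)/def2-SVP, 6.3 eV. The step comes with a -8.0 kcal/mol reaction energy in electronic energy between the minima at the two ends of the path at ωB97M-V/def2-TZVP//B3LYP-D3(BJ)/def2-SVP in the gas phase.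

The saddle point has a single imaginary frequency of 1424i cm-1, and along the path the bonds change in one stage. The transfer of H6 starts from a C6-H6 distance of 1.12 Å at the reactant end of the path and reaches a C6-H6 distance of 1.29 Å at the transition state. The forecast of 1.38 Å for C6-H6 is 0.09 Å longer than the calculated value and counts as a hit. On the side of C4 the calculation has an H6-C4 distance of 1.51 Å. The forecast of 1.42 Å for H6-C4 is 0.09 Å shorter than the calculated value and counts as a hit. The other hydrogen, H1, stands between N1 and C2 with an N1-H1 distance of 1.41 Å and an H1-C2 distance of 1.29 Å.

Charges are IAO charges and bond orders are Wiberg bond orders in the IAO basis, at B3LYP-D3(BJ)/def2-SVP. In the pair of breaking bonds, the bond order of C6-H6 at the transition state, 0.59, is larger than that of N1-H1, 0.39. In the pair of forming bonds, the bond order of H1-C2 at the transition state, 0.54, is larger than that of H6-C4, 0.36. Between the heavy atoms stand a bond order of 1.30 for C6-N1 at the transition state and a bond order of 1.25 for C4-C2. Partner A has given up 0.06 e of charge at the transition state, and partner B has taken up 0.06 e of charge at the transition state. H6-C4 has covered 38% of the way to its product bond order at the transition state, and H1-C2 has covered 58% of the way to its product bond order. On average the four forming and breaking bonds stand at 48% of their change in bond order, with a synchronicity of 0.86 at the transition state. The blind forecast that the transition state would be central holds: the transition state is central.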